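`C=[C:9]=[C:8]=[C:4](N)[C:5](=O)[OH:3]`

Let us trace the ring with a finger. Start at H3, go to O3, on to C5, then C4, C8, C9, and back to H3: the reacting atoms form a ring of six at the transition state. You find them all in the reactant `C=[C:9]=[C:8]=[C:4](N)[C:5](=O)[OH:3]`. The acid group hangs on C4 through C5, C4 also carries the amino group, and C4, C8 and C9 belong to the chain of cumulated double bonds that ends in a methylene group.

What has to happen for the products to appear? They are carbon dioxide, `O=[C:5]=[O:3]`, and the amino enyne `C=[CH:9][C:8]#[C:4]N`. C9-H3 forms. O3-H3 breaks. C5-C4 breaks as well, and with that the carbon dioxide is free. Around the ring the remaining bonds adjust: C5-O3 rises to a double bond, C4-C8 goes from double to triple as drawn, and C8-C9 drops to a single bond.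

So you have three questions. Does the hydrogen leave O3 and arrive at C9 in one motion? Where on the path does the transition state lie? And how high is it?

Two conventions, then we walk. On bonding: by bond order is meant the Wiberg bond order in the IAO basis, by charge the IAO charge. On energies: what follows is electronic energy at B3LYP-D3(BJ)/def2-SVP in the gas phase wherever nothing else is named, with each barrier counted from the minimum at the reactant end of the path.

Take the hydrogen as your opening stop, and look at how it stands between its two partners and what C5-C4 is doing there. In the calculation, 26% into the stretch of the path in which the bonds change, the electronic energy at B3LYP-D3(BJ)/def2-SVP in the gas phase stands at 32.6 kcal/mol above the minimum at the reactant end of the path; C9-H3 is 1.43 Å long (bond order 0.30), O3-H3 is 1.28 Å long (0.47), C5-C4 is 1.72 Å long (0.71).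

What about the two bonds to H3 over the whole path? The computed bond orders say that along the path O3-H3 and C9-H3 change together.

Where is the top? According to the calculation, the transition state lies at 35% of the stretch of the path in which the bonds change. Is that a lopsided saddle point? You can read it this way: judged by how far the bond changes have come, the transition state is central. How does the new bond to hydrogen stand there beside the bond to the acid group? In the optimised structure, at the transition state, C9-H3 is further along than C5-C4.

Now move on toward the product end and keep your eye on the departing carbon dioxide, that is, on the distance from C5 to C4. There, 75% into the stretch of the path in which the bonds change, the electronic energy at B3LYP-D3(BJ)/def2-SVP in the gas phase stands at 21.5 kcal/mol above the minimum at the reactant end of the path; C9-H3 is 1.09 Å long (bond order 0.82), O3-H3 is 1.82 Å long (0.05), C5-C4 is 2.17 Å long (0.17).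

That leaves the height. The path we have just walked has a barrier in electronic energy above the minimum at the reactant end of the path at B3LYP-D3(BJ)/def2-SVP in the gas phase that comes to 36.2 kcal/mol. Does a second method on the same geometries tell you something else? It yields a barrier in electronic energy above the minimum at the reactant end of the path at ωB97M-V/def2-TZVP//B3LYP-D3(BJ)/def2-SVP in the gas phase that comes to 39.6 kcal/mol.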